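`C/[N:9]=[C:6](/C)[C:5](C)=[C:4](N)N`

Two amino groups sit on C4 at one end of the chain, a methyl group sits on each of the neighbouring carbons C5 and C6, and a further methyl group sits on the nitrogen N9 at the other end: `C/[N:9]=[C:6](/C)[C:5](C)=[C:4](N)N>>C[N:9]1[C:4](N)(N)[C:5](C)=[C:6]1C`. The class of this step gathers steps that start from one molecule, drawn from a public data set and recomputed at one level, in each of which, as here, a carbon-nitrogen bond forms, a carbon-carbon single bond becomes a double bond, a carbon-carbon double bond becomes a single bond and a carbon-nitrogen double bond becomes a single bond. For the class it counts which bonds change and which of them share an atom, nothing else in the molecule; no member has more than 9 non-hydrogen atoms.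

The reactant is one open-chain molecule, and its backbone runs from C4 through C5 and C6 to N9. It carries two double bonds, C4-C5 and C6-N9, with the single bond C6-C5 between them. None of the four backbone atoms bears a hydrogen. C4 is a carbon with two nitrogens on it and a double bond to C5, while N9 has just two neighbours, its methyl group and C6. One bond forms, C4-N9, and it joins the two ends of the backbone. C4-C5 drops to a single bond, C6-N9 drops to a single bond, and C6-C5 rises to a double bond. No bond breaks outright. What is new in the product is the closed ring of N9, C4, C5 and C6: C4 now bears both amino groups and two ring single bonds, and N9 bears its methyl group and two ring single bonds.

In this class one molecule passes through the saddle point; its barriers here are measured from the minimum at the reactant end of the path, at B3LYP-D3(BJ)/def2-SVP, gas phase, on that level's own geometries and harmonic frequencies. No vibration is ever at rest; what all of them keep at absolute zero is the zero-point energy, and its change enters the barrier. This step's barrier is 43.1 kcal/mol in electronic energy and 41.1 kcal/mol with zero-point energy: a correction of -2.0 kcal/mol. Over 212 counted steps of the class: a median correction of -1.3 kcal/mol, -2.0 kcal/mol to -0.8 kcal/mol for four in five; this step's correction lies at the lower end of that range. A margin of 0.7 kcal/mol around the electronic barrier less 1.3 kcal/mol took in at least four in five of these steps: keep it for a further step. Here: 43.1 kcal/mol less 1.3 kcal/mol leaves 41.8 kcal/mol, against 41.1 kcal/mol computed: 0.7 kcal/mol apart, inside the margin.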